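Take the step as drawn, and look at what sits on and next to the reacting atoms: `C1C[N+:4]([O-:7])=[CH:9]C1.N#CC[C:5]#[CH:2]>>N#CC[C:5]1=[CH:2][O:7][N:4]2CCC[C@@H:9]21`. The step drawn here, read from left to right, is a 1,3-dipolar cycloaddition of a nitrone to an alkyne. What do you have on the left? Two molecules. The nitrone `[O-:7][N+:4]1=[CH:9]CCC1` is a ring of five atoms, in which N4 carries a formal positive charge and O7, bonded to it, a formal negative charge. C9 is joined to N4 by a double bond and bears one hydrogen. The alkyne `[CH:2]#[C:5]CC#N` has its triple bond between C5 and C2: C2 is the terminal carbon with its hydrogen, and C5 bears a methylene group that leads on to the cyano group. What stands on the right? One molecule, `N#CC[C:5]1=[CH:2][O:7][N:4]2CCC[C@H:9]12`, a fused bicyclic compound with no formal charges. Which bonds are new? Two bonds form: C9-C5 and O7-C2. They close a second ring of five atoms, made of C5, C2, O7, N4 and C9, and this ring shares the N4-C9 bond with the ring of the nitrone. And what is gone? C9-N4 drops to a single bond, and the triple bond C5-C2 is a double bond in the product. C9 is a stereocentre in the product, drawn with one configuration. The two reaction energies told here are taken between the separate, relaxed molecules of the two sides, as the product side's energy less the reactant side's; throughout this class two molecules become one; everything here is at B3LYP-D3(BJ)/def2-SVP in the gas phase, the geometries and harmonic frequencies too. A correction of +4.3 kcal/mol leads from this step's reaction energy of -52.4 kcal/mol in electronic energy to -48.1 kcal/mol with zero-point energy. The correction is a change in zero-point energy, the energy that every vibration keeps even at absolute zero: where two molecules join, part of their translation and rotation turns into new vibrations, which add to the product side's zero-point energy. Whatever the class, over 22,029 computed steps in which two molecules become one, the largest with 28 non-hydrogen atoms, the corrections have their median at +4.5 kcal/mol; +3.4 kcal/mol to +5.6 kcal/mol holds four in five; a step of an unknown class can go by this: add 4.5 kcal/mol to its electronic reaction energy, give or take 1.1 kcal/mol. That count is mostly of cycloadditions, though, and a whole class of any kind can lie outside its margin. +3.9 kcal/mol is the median correction of 424 counted steps of this one class; four in five of them lie from +3.3 kcal/mol to +4.3 kcal/mol; this step's own correction lies at the upper end of that range. For a further step of the class: add 3.9 kcal/mol to its electronic reaction energy to obtain the one with zero-point energy; margin 0.6 kcal/mol, that range's farthest reach from its median; the two margins come from how far the corrections scatter; the error of the level itself is in neither. On this step the coarser rule gives -47.9 kcal/mol against -48.1 kcal/mol computed: 0.2 kcal/mol apart, inside the coarser rule's margin of 1.1 kcal/mol. With the class's median instead, -52.4 kcal/mol plus 3.9 kcal/mol makes -48.5 kcal/mol, 0.4 kcal/mol away from the computed -48.1 kcal/mol, inside the class's margin of 0.6 kcal/mol; on this step the rule by the count of molecules is the closer of the two.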